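`[CH:6]#[N+:3][NH-:4].C1CC1[CH:8]=[CH2:1]`

Look at the ring of atoms in which the bonds change: at the saddle point the reacting atoms C6, N3, N4, C1 and C8 form a ring of five. Where do they come from? Three of them belong to `[CH:6]#[N+:3][NH-:4]`, a chain in which C6 is joined to N3 and N3 to N4, with a positive formal charge on N3 and a negative one on N4. The other two are the alkene carbons of `C1CC1[CH:8]=[CH2:1]`; C8 carries the cyclopropyl group and C1 is the methylene end.

What has to happen? You can read it off the product `C1CC1[C@@H:8]1[CH:6]=[N:3][NH:4][CH2:1]1`. The bond C6-C8 forms, and the bond N4-C1 forms. C6-N3 drops to a double bond, and C8-C1 drops to a single bond. Two molecules have become one, the formal charges are gone, and the cyclopropyl group is still there on C8.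

Now you need an energy, and an energy needs a convention. Throughout, the level is B3LYP-D3(BJ)/def2-SVP in the gas phase and the energies are given in electronic energy, unless something else is named; a barrier is counted from the separated molecules. The saddle point and the minima on both sides were optimised at that level, and every other level named below is a single point on those same structures.

That leaves you with questions. What does the dispersion term do to the barrier? What does a change of level do to it? How high is the barrier at each of the three levels?

Take the dispersion term to begin with: at B3LYP-D3(BJ)/def2-SVP, in electronic energy, the D3(BJ) dispersion term lowers the barrier, counted from the separated molecules, by 5.5 kcal/mol.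

Next comes the change of level. The calculation finds that going from B3LYP-D3(BJ)/def2-SVP to ωB97X-D/def2-TZVP//B3LYP-D3(BJ)/def2-SVP, in electronic energy in the gas phase, raises the barrier, counted from the separated molecules, by 4.7 kcal/mol.

And the barriers themselves? You get a barrier of 6.8 kcal/mol in electronic energy above the separated molecules at B3LYP-D3(BJ)/def2-SVP in the gas phase. Leave the dispersion term out and the result is a barrier of 12.3 kcal/mol in electronic energy above the separated molecules at B3LYP/def2-SVP//B3LYP-D3(BJ)/def2-SVP in the gas phase. The third level yields a barrier of 11.4 kcal/mol in electronic energy above the separated molecules at ωB97X-D/def2-TZVP//B3LYP-D3(BJ)/def2-SVP in the gas phase.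

How does the product stand against the two starting molecules? Computed in the same order, the values begin with a reaction energy of -61.0 kcal/mol in electronic energy between the separate, relaxed molecules of the two sides at B3LYP-D3(BJ)/def2-SVP in the gas phase. Next comes a reaction energy of -55.9 kcal/mol in electronic energy between the separate, relaxed molecules of the two sides at B3LYP/def2-SVP//B3LYP-D3(BJ)/def2-SVP in the gas phase. For the third level you have a reaction energy of -64.3 kcal/mol in electronic energy between the separate, relaxed molecules of the two sides at ωB97X-D/def2-TZVP//B3LYP-D3(BJ)/def2-SVP in the gas phase.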